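In `FC=[C:1]=[O:8].CO[CH:7]=[C:9]=O>>CO[C@@H:7]1/[C:1](=C\F)[O:8][C:9]1=O`, the bonds to be made are C7-C1 and C9-O8, and the bonds to be taken from double to single are C7-C9 and C1-O8. As drawn, from left to right, this step is a [2+2] cycloaddition of two ketenes to a 4-alkylidene beta-lactone (the diketene type).

What are you looking at on the left? One molecule is `FC=[C:1]=[O:8]`, a ketene with C1 as its central carbon and O8 as its oxygen. Its terminal carbon bears one fluorine and one hydrogen. The other is `CO[CH:7]=[C:9]=O`, also a ketene. Here C9 is the central carbon, with an oxygen of its own, and C7 is the terminal carbon, bearing a methoxy group and one hydrogen.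

Which atoms does each molecule bring to the reaction? You can read that off the labels: the fluorinated ketene brings its carbon-oxygen pair C1 and O8, and the methoxy ketene brings its carbon-carbon pair C7 and C9. C7-C1 forms between the terminal carbon of one ketene and the central carbon of the other. C9-O8 forms between the central carbon of the methoxy ketene and the oxygen of the fluorinated one. C7-C9 drops to a single bond, and C1-O8 drops to a single bond. No bond breaks outright as drawn.

And what is new in `CO[C@@H:7]1/[C:1](=C\F)[O:8][C:9]1=O`? It has a four-membered ring of three carbons and one oxygen. In that ring, C7 is a stereocentre bearing the methoxy group and its hydrogen, C1 bears an exocyclic double bond to the fluorinated carbon, C9 bears a carbonyl oxygen, and O8 links C1 to C9.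

Barriers from the separated molecules, in electronic energy, in the gas phase, on geometries optimised at B3LYP-D3(BJ)/def2-SVP. The barrier of this step: 8.0 kcal/mol at B3LYP/def2-SVP; 2.8 kcal/mol at B3LYP-D3(BJ)/def2-SVP; the move, -5.2 kcal/mol. Over 266 steps of the class, computed alike, that change has a median of -6.1 kcal/mol; its middle eight tenths run from -7.6 kcal/mol to -4.8 kcal/mol: this step lies inside that span. In eight of ten or more of these steps the class's median, added to the barrier at B3LYP/def2-SVP, gave the barrier at B3LYP-D3(BJ)/def2-SVP to within 1.5 kcal/mol: on a next step of the class computed alike allow for that much. On this step itself 8.0 kcal/mol with the median added gives 1.9 kcal/mol, 0.9 kcal/mol from the 2.8 kcal/mol at B3LYP-D3(BJ)/def2-SVP: within that allowance.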